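Bonds to make in `Clc1ccc([C:1]#[N+:2][S-:5])cc1.CS[C:6]#[C:9]C>>CS[c:6]1[c:1](-c2ccc(Cl)cc2)[n:2][s:5][c:9]1C`: C1-C6 and S5-C9. The step drawn here, read from left to right, is a 1,3-dipolar cycloaddition of a nitrile sulfide to an alkyne.

Left side, one partner: `[S-:5][N+:2]#[C:1]c1ccc(Cl)cc1`, the nitrile sulfide. C1 carries a para-chlorophenyl ring and is triple-bonded to N2. N2 has the formal plus charge, and S5, bonded to N2 alone, has the formal minus charge. Other partner: `C[C:9]#[C:6]SC`, the alkyne. C6 is triple-bonded to C9; C6 carries a methylthio group through that group's sulfur, and C9 carries a methyl group.

Right side: `CSc1c(-c2ccc(Cl)cc2)nsc1C`, one neutral molecule with no formal charges left. Three atoms of the nitrile sulfide and two of the alkyne make up its new ring: five atoms in all, three carbons, one nitrogen and one sulfur.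

Note to self on the pairing, easy to mix up later: C1, the carbon with the aryl ring, bonds to C6, the carbon with the methylthio group. S5 bonds to C9, the carbon with the methyl group. Those are the two new bonds, and no pair of atoms bonded on the left is apart on the right. What is gone is bond multiplicity: C1-N2 is triple on the left and double in a Kekulé drawing of the product, and C6-C9 is triple on the left and double in that same drawing.

The two levels differ in how the energy is computed, not in the structures: the geometries are those of B3LYP-D3(BJ)/def2-SVP; a reaction energy is the difference between the separate, relaxed molecules of the two sides; the energies are electronic, in the gas phase. This step's reaction energy is -78.6 kcal/mol at B3LYP-D3(BJ)/def2-SVP and -85.0 kcal/mol at ωB97M-V/def2-TZVP: a shift of -6.4 kcal/mol. For this class (396 counted steps), the same change of level shifts the reaction energy by -6.5 kcal/mol in the median, by -8.3 kcal/mol to -4.7 kcal/mol in eight of ten; this step, one of those counted, lies inside that span. As to a further step of the class, the reaction energy at ωB97M-V/def2-TZVP is estimated as the one at B3LYP-D3(BJ)/def2-SVP less 6.5 kcal/mol; 1.8 kcal/mol is the margin, as far as that span reaches from the median; the margin is on the shift between the two levels alone, not on how accurate either level is. For this step the rule yields -78.6 kcal/mol less 6.5 kcal/mol, that is -85.1 kcal/mol; the value computed at ωB97M-V/def2-TZVP is -85.0 kcal/mol, 0.1 kcal/mol away, inside the margin.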